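`O=[C:3]=[CH:6]Br.COc1ccccc1[CH:7]=[O:1]>>COc1ccccc1[C@@H:7]1[C@@H:6](Br)[C:3](=O)[O:1]1`

`O=[C:3]=[CH:6]Br.FC(F)[CH:7]=[O:1]>>O=[C:3]1[C@H:6](Br)[C@@H:7](C(F)F)[O:1]1`

As drawn, from left to right, either reaction is a [2+2] cycloaddition of a ketene with a carbonyl compound to a beta-lactone.

The single change between the two structures is the group on C7: a benzene ring with a methoxy group ortho to the point of attachment in the 2-methoxyphenyl member, and a carbon bearing two fluorines and one hydrogen in the difluoromethyl member. This group sits directly on C7, an atom that gains a bond, and none of its own bonds changes. Both members share bromoketene, in which C3 carries the ketene oxygen and is doubly bonded to C6, while C6 carries bromine and one hydrogen. The carbonyl partner is a methoxy-substituted benzaldehyde in the 2-methoxyphenyl member and difluoroacetaldehyde in the difluoromethyl member; in each, C7 is the aldehyde carbon and O1 its oxygen. Two bonds form, C6-C7 and C3-O1. No bond breaks: C6-C3 drops to a single bond, and C7-O1 drops to a single bond. Each product has a four-membered lactone ring. Its ring atoms are C3, now the lactone carbonyl carbon, C6, which keeps the bromine, C7, which keeps the varied group, and O1, the ring oxygen.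

The two barriers have one kind of zero: the separated molecules; two barriers that lie 1.0 kcal/mol or less apart count as too close to call; the numbers compared are electronic energies in the gas phase; no structure is optimised anew for either level: the geometries are those of B3LYP-D3(BJ)/def2-SVP. At B3LYP/def2-SVP the calculation gives 12.7 kcal/mol for the 2-methoxyphenyl member and 18.2 kcal/mol for the difluoromethyl member; the gap is 5.5 kcal/mol, and the lower barrier is the 2-methoxyphenyl member's. For the 2-methoxyphenyl member the barrier at B3LYP-D3(BJ)/def2-SVP is 8.0 kcal/mol, for the difluoromethyl member it is 13.2 kcal/mol; between the two lies a gap of 5.2 kcal/mol, the 2-methoxyphenyl member being the lower. Going from B3LYP/def2-SVP to B3LYP-D3(BJ)/def2-SVP, the barrier of the 2-methoxyphenyl member moves by -4.7 kcal/mol, that of the difluoromethyl member by -5.0 kcal/mol; with its sign, as the difluoromethyl member's barrier less the 2-methoxyphenyl member's, the gap reads +5.5 kcal/mol and then +5.2 kcal/mol: a move of 0.3 kcal/mol. Among 461 counted pairs that 357 reactions of the class form, the median size of a barrier's move is 5.6 kcal/mol, that of a gap's move 0.7 kcal/mol; 1.4 kcal/mol or less holds for eight of ten gaps; the order that is called at B3LYP/def2-SVP, in 356 pairs, stands at B3LYP-D3(BJ)/def2-SVP in 318, is turned round in 1 and is too close to call in 37; this pair is among those counted. Turning to a further pair of the class, carry the gap over from B3LYP/def2-SVP to B3LYP-D3(BJ)/def2-SVP unchanged and allow 1.4 kcal/mol, which covers eight cases of ten; a barrier by itself moves by 5.6 kcal/mol in the median, at least twice as far as a gap (0.7 kcal/mol); the 1.4 kcal/mol comes from the spread of the gaps' moves and holds nothing of the error of either level. This pair's gap moves by 0.3 kcal/mol, within the 1.4 kcal/mol that eight of ten keep; and the order stands: the lower barrier is the 2-methoxyphenyl member's at B3LYP/def2-SVP and at B3LYP-D3(BJ)/def2-SVP.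

How often such an estimate holds was counted on some computed cases of the class; for further cases it may hold less often.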